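Question: for the ring contraction of `C[C:7]1=[C:8](C)[C:3](=O)[C@H:2](C)N1` to `CC(=C=O)[C@@]1(C)N[C@H]1C`, how high is the barrier at each of three levels of theory when all structures are kept as optimised at one of them?

The bonds change within a ring of four reacting atoms at the saddle point: C2, C3, C8 and C7. The labelled reaction is `C[C:8]1=[C:7](C)N[C@@H:2](C)[C:3]1=O>>C[C:8](=[C:3]=O)[C@@:7]1(C)N[C@H:2]1C`. In the reactant these four carbons and the nitrogen make up a five-membered ring. C3 carries the carbonyl oxygen, C2 carries a methyl group and a hydrogen, and C7 and C8 each carry a methyl group and share a double bond. C2 and C7 are both bonded to the nitrogen.

The drawn structures show what has to happen. C2-C3 breaks, which frees the carbonyl carbon from the ring. C2-C7 forms, and with the nitrogen already bridging these two carbons a three-membered ring closes. C7-C8 drops to a single bond, and C3-C8 rises to a double bond, so that C3 ends up doubly bonded both to C8 and to its oxygen, outside the new ring.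

The saddle point and the minima on both sides of it were optimised at B3LYP-D3(BJ)/def2-SVP in the gas phase; the other levels are single points on those structures. What is open? How high is the barrier at the level of the optimisation? What does each of the other two levels make of it? How does the reaction energy come out at each? By how much does each of the two differ from the starting level?

As a convention, energies are given in electronic energy at B3LYP-D3(BJ)/def2-SVP in the gas phase, unless something else is named, and a barrier is counted from the minimum at the reactant end of the path.

For the barriers, with the saddle point and the minima on both sides kept as optimised at B3LYP-D3(BJ)/def2-SVP, the barrier in electronic energy above the minimum at the reactant end of the path in the gas phase comes to 87.1 kcal/mol at B3LYP-D3(BJ)/def2-SVP, 87.0 kcal/mol at B3LYP/def2-SVP and 90.0 kcal/mol at ωB97M-V/def2-TZVP.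

Now the reaction energies. At the level of the optimisation the step has a reaction energy of 46.6 kcal/mol in electronic energy between the minima at the two ends of the path at B3LYP-D3(BJ)/def2-SVP in the gas phase. The next level in the series yields a reaction energy of 46.7 kcal/mol in electronic energy between the minima at the two ends of the path at B3LYP/def2-SVP//B3LYP-D3(BJ)/def2-SVP in the gas phase. The third level yields a reaction energy of 42.3 kcal/mol in electronic energy between the minima at the two ends of the path at ωB97M-V/def2-TZVP//B3LYP-D3(BJ)/def2-SVP in the gas phase.

Finally the shifts of the barrier, in the same order of levels. In electronic energy in the gas phase, the change from B3LYP-D3(BJ)/def2-SVP to B3LYP/def2-SVP//B3LYP-D3(BJ)/def2-SVP moves the barrier, counted from the minimum at the reactant end of the path, by 0.1 kcal/mol, which counts as about the same. In electronic energy in the gas phase, the change from B3LYP-D3(BJ)/def2-SVP to ωB97M-V/def2-TZVP//B3LYP-D3(BJ)/def2-SVP raises the barrier, counted from the minimum at the reactant end of the path, by 2.9 kcal/mol.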